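`[Pd+:5]<-1<-2(<-[CH2:3]=[CH2:6]1)([c:4]1ccc3c(cc([nH]3)C(=O)N3CC(N4CCCC4)C3)c1)<-[P:1](CC[P:2]2(C)C)(C)C`

Dear colleague, on both sides of this step palladium keeps its diphosphine chelate, and the indole keeps its amide to an azetidine with a pyrrolidine on it. The amide hangs on the pyrrole ring of the indole, and C4 belongs to its benzene ring, where all the action sits. Here is the step, start to end: `[Pd+:5]<-1<-2(<-[CH2:3]=[CH2:6]1)([c:4]1ccc3c(cc([nH]3)C(=O)N3CC(N4CCCC4)C3)c1)<-[P:1](CC[P:2]2(C)C)(C)C>>[Pd+:5]<-1<-23(<-[c:4]4([CH2:3][CH2:6]3)ccc3[nH]c(C(=O)N5CC(N6CCCC6)C5)cc3[cH]24)<-[P:2](C)(CC[P:1]1(C)C)C`

The change drawn is an insertion of an alkene into a bond between cationic palladium and an aryl carbon. As drawn, C4-C3 forms, Pd5-C3 breaks and Pd5-C4 loosens. The neural network potential OrbMol v2 yielded energies and structures. In the starting complex Pd5 carries bis(dimethylphosphino)ethane. Beside that chelate, Pd5 holds the indole through C4 and ethylene through C3 and C6. In the end drawing, C3 and C6 form a chain from C4 to Pd5, closing a new ring of Pd5, C6, C3 and C4. At the start C4 stands across Pd5 from P2, at the end C6 from P1, and no rearranged form was calculated. The alkene starts in the plane of the other ligands, so no turn from an upright form is in the barrier. At the end the ring that moved is held side-on by Pd5, through C4 and a neighbouring carbon, drawn as two arrows. The complex carries a single positive charge overall, with no counterion.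

The forecaster had the structures, the type of step, the method and a remark on the start, but no number. The forecaster judged the small chelate with its tight bite too undemanding either to push the aryl toward the alkene or to crowd the saddle point. It reasoned that the aryl and the alkene sat adjacent on the metal, ready to react, and that the electron-rich phosphines would weaken the hold on the alkene only a little while the positive charge kept that alkene electrophilic. It expected the aryl to migrate through its pi system, which would ease the step compared with an alkyl group, and it judged that the electron-rich indole would help further, with the remote amide and amine tail counting for little. It settled on a moderate barrier. It also judged the trade of a metal-aryl bond and an alkene pi bond for a carbon-carbon sigma bond and a metal-alkyl bond clearly downhill, with the ring contact at C4 and its neighbour repaying only part of the vacant site. It pictured an early to middle saddle point, with Pd5-C4 stretching only a little, since the ipso carbon stayed bridged to the metal.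

Now the calculation. How far along is the new bond at the top of the climb? C4-C3 passes from 2.71 Å through 2.05 Å in the transition state to 1.52 Å. On C4-C3 in the transition structure the forecaster said 2.03 Å, which is 0.02 Å too short. What does the aryl carbon do meanwhile? In the reactant form Pd5-C4 is 2.07 Å, at the saddle point 2.14 Å. For Pd5-C4 in the transition structure the guess came to 2.13 Å, 0.01 Å too short. And the alkene carbon that leaves the metal? Pd5-C3 is 2.32 Å in the reactant form, 2.31 Å in the transition structure and 2.70 Å in the product form. C6-C3 is 1.36 Å in the reactant form, 1.42 Å at the saddle point and 1.53 Å in the product form. Pd5-C6 passes from 2.11 Å at the saddle point to 2.06 Å in the product form. At the saddle point Pd5-P2 reads 2.28 Å; it is 2.35 Å in the reactant form and 2.23 Å in the product form. Pd5-P1 reads 2.30 Å at the saddle, against 2.26 Å in the reactant form and 2.37 Å in the product form.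

OrbMol v2 approximates ωB97M-V/def2-TZVPD, and a small network taught at that level on like steps corrected the electronic energies. The angle P2-Pd5-P1 runs from 86° through 85° at the saddle to 87°. Values are gas-phase electronic energy, counted from the starting form, where nothing else is named. The step climbs to a saddle point 8.6 kcal/mol above the start in electronic energy. A single starting conformer underlies the barrier. For the barrier in electronic energy the guess stood at 15.0 kcal/mol, 6.4 kcal/mol too high. The same climb carries a barrier that comes to 9.9 kcal/mol in free energy (298 K, one atmosphere, low modes after Grimme). Thermal terms were taken from the uncorrected potential. Counted from the start, the final form is 21.7 kcal/mol lower in electronic energy. For end minus start in electronic energy the forecast stood at -15.0 kcal/mol, 6.7 kcal/mol too high. The free energy of the step at 298 K comes to -19.8 kcal/mol. Only this one step of the cycle was computed.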